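I start where the forecaster started. It could see the structures and the bonds that change. It could see no number from the calculation. So I begin with the drawing, which anyone can read: `O=C1CC[N+:3](=[CH2:7])[N-:1]1.CC(=O)N[CH:9]=[CH2:2]>>CC(=O)N[C@H:9]1[N:1]2C(=O)CC[N:3]2[CH2:7][CH2:2]1`.

The step drawn here, read from left to right, is a 1,3-dipolar cycloaddition of an azomethine imine to an alkene.

Partner A is `[CH2:7]=[N+:3]1CCC(=O)[N-:1]1`, which bears N1, N3 and C7, and partner B is `[CH2:2]=[CH:9]NC(C)=O`, which bears C2 and C9.

I read the drawing atom by atom. The ring of partner A has five atoms, and two of them are the adjacent nitrogens. N3 carries the formal positive charge and a double bond to the methylene carbon C7. N1 carries the formal negative charge and sits next to the ring carbonyl. In partner B, C9 bears the acetamido group through its nitrogen. C2 is the terminal carbon of the double bond. Two bonds form: C7-C2 and N1-C9. C7-N3 drops to a single bond. C2-C9 drops to a single bond. That settles what the drawing can tell me.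

Now the forecaster's reasoning. The forecaster reasoned that the acetamido nitrogen on C9 would push electron density onto C2. It thought that C7, bonded to the positive N3, would be the electrophilic end of the dipole. The forecaster concluded that C7-C2 should be well advanced at the transition state. N1-C9 should stay considerably longer, it thought, because it mistook C9 for the less electrophilic end of the alkene, which in this enamide is the electron-rich C2. The forecaster judged that the carbonyl beside N1 would blunt the reactivity of partner A somewhat. It reasoned that partner B would be a good electron-rich alkene. The forecaster inferred a figure for the barrier from those two pulls. It concluded that the transition state would be early because one bond would still be quite long and the ring atoms would have moved only modestly from their starting geometries.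

Now I turn to the calculation, and the height of the climb comes first. I fix the convention before any energy: unless the sentence names something else, read every energy as electronic energy at ωB97M-V/def2-TZVP on geometries from B3LYP-D3(BJ)/def2-SVP in the gas phase and every barrier as measured from the separated molecules. This step's numbers are for its exo transition state, which lies above the endo one. For this step the calculation arrives at a barrier that comes to 6.1 kcal/mol above the separated molecules, in electronic energy at ωB97M-V/def2-TZVP//B3LYP-D3(BJ)/def2-SVP in the gas phase. The blind forecast of 15.5 kcal/mol for the barrier in electronic energy above the separated molecules at ωB97M-V/def2-TZVP//B3LYP-D3(BJ)/def2-SVP in the gas phase lies 9.4 kcal/mol over the calculated value.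

I want the far end of the step as well. Beyond the saddle point comes a reaction energy that comes to -43.1 kcal/mol between the separate, relaxed molecules of the two sides, in electronic energy at ωB97M-V/def2-TZVP//B3LYP-D3(BJ)/def2-SVP in the gas phase.

Next I take the saddle point apart. What does it cost to bend each partner into its shape there? Here the electronic distortion energy of partner B at B3LYP-D3(BJ)/def2-SVP in the gas phase, 9.5 kcal/mol, is smaller than that of partner A, 14.7 kcal/mol. Against that cost stands an electronic interaction energy of -23.2 kcal/mol between the two distorted partners at the transition state at B3LYP-D3(BJ)/def2-SVP in the gas phase.

The orbitals of the separate partners are my next stop. I compare the two possible pairings, and the gap from the HOMO of partner A to the LUMO of partner B at B3LYP-D3(BJ)/def2-SVP, 6.0 eV, is larger than the gap from the HOMO of partner B to the LUMO of partner A at B3LYP-D3(BJ)/def2-SVP, 4.6 eV.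

Now the geometry, one forming bond at a time. The optimised structure has C7-C2 measuring 2.11 Å at the transition state. The forecast of 2.12 Å for C7-C2 is 0.01 Å longer than the calculated value and counts as a hit.

The other forming bond comes next. The same structure has N1-C9 measuring 2.38 Å. The forecast of 2.50 Å for N1-C9 is 0.12 Å longer than the calculated value and counts as a hit.

For scale, I look at the finished ring, which has C7-C2 measuring 1.54 Å at the product end of the path and N1-C9 measuring 1.45 Å.

Lengths alone leave one question open: how far has each bond come? I need a convention before I can count. The charges are IAO charges and the bond orders are of Wiberg's kind, in the IAO basis, at B3LYP-D3(BJ)/def2-SVP. The saddle point carries a bond order of 0.43 for C7-C2 at the transition state and a bond order of 0.21 for N1-C9. The two bonds drawn double in the reactants stand at a bond order of 1.36 for C7-N3 and a bond order of 1.48 for C2-C9.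

I check the traffic between the molecules too: partner A has taken up 0.10 e of charge at the transition state, and partner B has given up 0.10 e of charge at the transition state.

One question remains, and I put it in terms of progress. C7-C2 stands at 43% of its change in bond order at the transition state, and N1-C9 stands at 22% of its change in bond order. On average the two forming bonds stand at 32% of their change in bond order.

On the position of the saddle point along the path, the blind forecast that the transition state would be early holds: the transition state is early.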